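On seeing the two structures, the forecaster thought of a methyl group handed from oxygen to nitrogen within one small unit. Let us put them on the board: the reactant is `[H]/[N:4]=[C:6](\CCN)[O:9][CH3:1]` and the product is `NCC[C:6]([NH:4][CH3:1])=[O:9]`. Reading the drawings, C1 is bonded to O9 in the reactant and to N4 in the product. So C1-N4 forms and C1-O9 breaks. N4, C6 and O9 stay bonded in a row on both sides, and with C1 the reacting atoms form a ring of four atoms at the transition state. The aminoethyl chain on C6 is drawn the same on both sides.

Now the reasoning from the structures alone. The forecaster reasoned that the methyl carbon would be held by both heteroatoms at once at the saddle point. It reasoned that a saturated carbon should be displaced in a line, and that a ring of four atoms would forbid that arrangement. The forecaster concluded that the barrier should be a costly one, above what a polar step would show. The forecaster judged the side chain to be remote, and it expected no help from it in the gas phase. On geometry, the forecaster pictured a nearly symmetric arrangement, with both partial bonds to C1 expected to be stretched and alike. It expected the forming bond to nitrogen to be somewhat the longer of the two. The forecaster thought the amide would be the more stable side, but it held that the symmetric geometry should decide the matter. Its guess for the transition state was therefore central.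

We turn to what the calculation gives, and we begin with the geometry around C1. The saddle point shows lengths of 2.17 Å for C1-N4 and 2.08 Å for C1-O9 at the transition state. For the bonding we need a convention: bond orders are Wiberg bond orders in the IAO basis and charges are IAO charges, at B3LYP-D3(BJ)/def2-SVP on the data set's geometries. With that in hand, the calculation gives a C1-N4 bond order of 0.43 at the transition state and a C1-O9 bond order of 0.42. On how far each has come: C1-N4 stands at 42% of its change in bond order, and C1-O9 stands at 57% of its change in bond order. On the pair as a whole, the two forming and breaking bonds have made 50% of their change in bond order on average. The two bonds at C6 are next, and there the calculation gives a C6-O9 bond order of 1.36 and an N4-C6 bond order of 1.59. The calculation also gives a synchronicity of 0.85 at the transition state.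

How high does this saddle point stand? Before any energy goes on the board, we fix the convention: barriers are counted from the reactant as the data set optimised it on its own; unless something else is named they are given in electronic energy, in the gas phase, at B3LYP-D3/TZVP. The energies are the RGD1 data set's own, at B3LYP-D3/TZVP; the set assigned the saddle point to this reaction with a trained classifier and reports no path followed from it at a DFT level; bond orders and charges are ours, at B3LYP-D3(BJ)/def2-SVP on the data set's geometries. For the forward direction the calculation gives a barrier of 50.8 kcal/mol in electronic energy at B3LYP-D3/TZVP in the gas phase (above the reactant as the data set optimised it on its own). Between the two sides the calculation gives a reaction energy of -22.3 kcal/mol in electronic energy at B3LYP-D3/TZVP in the gas phase (between the molecules of the two sides, each as the data set optimised it on its own). For the way back the calculation gives a 73.1 kcal/mol reverse barrier in electronic energy at B3LYP-D3/TZVP in the gas phase (above the product as the data set optimised it on its own).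

Now we go through the guesses one by one. On the height of the barrier: the blind forecast of 55.0 kcal/mol for the barrier in electronic energy at B3LYP-D3/TZVP in the gas phase (above the reactant as the data set optimised it on its own) came out 4.2 kcal/mol too high. On the bond to nitrogen: the blind forecast of 2.05 Å for C1-N4 at the transition state came out 0.12 Å too short, which counts as a hit. On the bond to oxygen: the forecast of 1.95 Å for C1-O9 came out 0.13 Å too short, which counts as a hit. On the look of the saddle point: the blind forecast that the transition state would be central holds: the saddle point is central.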